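`[CH2:8]=[N+:4]=[N-:3].C[Si](C)(C)C[C:5]#[CH:9]`

What does exchanging the (trimethylsilyl)methyl group on C5 for a methoxymethyl group do to the barrier and the transition state of this cycloaddition?

The alkyne `[CH:9]#[C:5]C[Si](C)(C)C` carries the (trimethylsilyl)methyl group on C5, and the alkyne `[CH:9]#[C:5]COC` carries the methoxymethyl group on the same atom, while C9 bears only hydrogen. A methylene stands between C5 and the silicon in one member and between C5 and the oxygen in the other. The partner in both is `C=[N+]=[N-]`, and the reaction as drawn is `[CH2:8]=[N+:4]=[N-:3].C[Si](C)(C)C[C:5]#[CH:9]>>C[Si](C)(C)C[C:5]1=[CH:9][CH2:8][N:4]=[N:3]1`. Two new bonds form, C8-C9 and N3-C5, closing a ring of five atoms. C8-N4 drops to a single bond and C9-C5 drops to a double bond. The varied group thus sits directly on an atom that gains a bond.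

The forecaster reasoned that the reactivity would depend mainly on how low the alkyne's empty orbital lies. It argued that the oxygen of the methoxymethyl group would draw density from the triple bond and make it a better acceptor. The forecaster reasoned that the carbon-silicon bond would push density in and make the alkyne a poorer acceptor. The forecaster thought the size of the trimethylsilyl unit would also work mildly against that member. The forecaster expected the methoxymethyl member to have the lower barrier. The forecaster assumed that the methylene spacer would temper both influences, and it judged the gap between the members accordingly.

The setting, unless another is named: electronic energy, ωB97M-V/def2-TZVP//B3LYP-D3(BJ)/def2-SVP, the gas phase, with a barrier measured from the separated molecules. As to the ranking of the two members, the blind forecast that the methoxymethyl member would have the lower barrier holds: the barrier in electronic energy above the separated molecules at ωB97M-V/def2-TZVP//B3LYP-D3(BJ)/def2-SVP in the gas phase for the methoxymethyl member, 14.7 kcal/mol, is lower than that for the (trimethylsilyl)methyl member, 17.1 kcal/mol. The blind forecast of 1.5 kcal/mol for the gap by which the methoxymethyl member would lie below the other, both barriers taken in electronic energy above the separated molecules at ωB97M-V/def2-TZVP//B3LYP-D3(BJ)/def2-SVP in the gas phase, came out 0.9 kcal/mol too small, which counts as a hit. Set side by side, the barrier in electronic energy above the separated molecules at ωB97M-V/def2-TZVP//B3LYP-D3(BJ)/def2-SVP in the gas phase of the (trimethylsilyl)methyl member lies 2.4 kcal/mol above that of the methoxymethyl member.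

The transition states come next. The group stands on C5. The bond to ask about next is N3-C5, then C8-C9 at the terminal carbon. By bond order is meant the Wiberg bond order in the IAO basis, at B3LYP-D3(BJ)/def2-SVP. The two members are about the same in the C8-C9 distance, the N3-C5 distance, the mean share of their change in bond order that the two forming bonds have made and the synchronicity, all at the transition state. As for the position along the path, the transition state is early in both members.

The step ends in the ring `C[Si](C)(C)CC1=CCN=N1` for one member and `COCC1=CCN=N1` for the other. Between these two rings and their starting molecules, the reaction energy in electronic energy between the separate, relaxed molecules of the two sides at ωB97M-V/def2-TZVP//B3LYP-D3(BJ)/def2-SVP in the gas phase for the methoxymethyl member, -58.9 kcal/mol, is lower than that for the (trimethylsilyl)methyl member, -56.8 kcal/mol. Finally, the barrier in electronic energy above the separated molecules at B3LYP-D3(BJ)/def2-SVP in the gas phase for the methoxymethyl member, 11.3 kcal/mol, is lower than that for the (trimethylsilyl)methyl member, 13.5 kcal/mol.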